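At the reactant end of the path there are two molecules, and this case is best opened by reading what each one carries. One is the azomethine ylide `CC/[CH:4]=[N+:6](/C)[CH2-:7]`. Its C4 bears an ethyl group and a hydrogen and is drawn with a double bond to N6, which carries the formal positive charge and a methyl group. N6 is also bonded to C7, a methylene end with the formal negative charge. The other molecule is the alkyne `CO[C:8]#[C:1]C`, whose triple bond joins C8, bearing the methoxy group, to C1, bearing a methyl group. The whole step, as drawn, is `CC/[CH:4]=[N+:6](/C)[CH2-:7].CO[C:8]#[C:1]C>>CC[C@@H:4]1[N:6](C)[CH2:7][C:8](OC)=[C:1]1C`.

As drawn, from left to right, this step is a 1,3-dipolar cycloaddition of an azomethine ylide to an alkyne.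

Two bonds form, C4-C1 and C7-C8, and they close a ring of five atoms: C4, N6, C7, C8 and C1. In the drawn product C4-N6 drops to a single bond, and C1-C8 stands as a double bond between the carbons that carry the methyl and methoxy groups. C4 is drawn as a stereocentre in the ring, and it keeps its ethyl group.

What the drawing leaves open is the position and the height of the transition state. In what follows, the setting, unless another is named: electronic energy, B3LYP-D3(BJ)/def2-SVP, the gas phase, with a barrier measured from the complex of the two partners. Likewise, by bond order is meant the Wiberg bond order in the IAO basis.

Where does the transition state lie? 24% of the stretch of the path in which the bonds change lies before the transition state. How far have the two forming bonds come there? Early or late is judged here by the bond orders: on average the two forming bonds have come 17% of their way at the transition state (early under 40%, late over 60%), which makes it early; the place on the way, in per cent of the stretch, is a second measure.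

The atoms to watch are C4 with C1, and C7 with C8. The point at 25% of the stretch of the path in which the bonds change has an electronic energy at B3LYP-D3(BJ)/def2-SVP in the gas phase of 6.6 kcal/mol above the complex of the two partners, with 2.71 Å for C4-C1 (bond order 0.15), 2.39 Å for C7-C8 (0.21).

How high does the path go? In the calculation the climb comes out as a 6.6 kcal/mol barrier at B3LYP-D3(BJ)/def2-SVP in the gas phase, in electronic energy, above the complex of the two partners. Beside it stands a 6.9 kcal/mol barrier at ωB97M-V/def2-TZVP//B3LYP-D3(BJ)/def2-SVP in the gas phase, in electronic energy, above the complex of the two partners. The path has a single stage.

On the product side of the transition state, the atoms to look at are again C4 with C1, and C7 with C8. The point at 99% of the stretch of the path in which the bonds change has an electronic energy at B3LYP-D3(BJ)/def2-SVP in the gas phase of 62.5 kcal/mol below the complex of the two partners, with 1.66 Å for C4-C1 (bond order 0.92), 1.54 Å for C7-C8 (0.96). At 99% of that stretch the path is not yet at its end: the energy there lies 19.7 kcal/mol above the minimum at the product end of the path. The calculation finds a reaction energy of -82.2 kcal/mol at B3LYP-D3(BJ)/def2-SVP in the gas phase, in electronic energy, between the minima at the two ends of the path.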